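`FC(F)(F)O[c:10]1[n:4][n:9][cH:5][n:3][n:6]1.[CH:8]#[CH:1]`

Of the two ring carbons of the azine, C10 carries a trifluoromethoxy group through its oxygen and C5 carries a hydrogen, and each of them stands between two ring nitrogens in the drawn reaction: `FC(F)(F)O[c:10]1[n:4][n:9][cH:5][n:3][n:6]1.[CH:8]#[CH:1]>>FC(F)(F)O[C@:10]12[N:4]=[N:9][C@H:5]([N:3]=[N:6]1)[CH:1]=[CH:8]2`. As drawn, from left to right, this step is a Diels-Alder reaction of an azine with an alkyne. The azine is a six-membered ring of two carbons and four nitrogens, which stand in two adjacent pairs, N4 beside N9 and N3 beside N6. C10 is bonded to N4 and N6, and C5 to N9 and N3, which places the two carbons opposite each other in the ring. Its partner is the parent alkyne, `[CH:8]#[CH:1]`, in which C8 and C1 share a triple bond and each bears one hydrogen. Two bonds form, C10-C8 and C5-C1, and they join the two ends of the alkyne to the two opposite ring carbons. C8-C1 drops to a double bond. C10-N4, C10-N6, C5-N9 and C5-N3 each drop to a single bond. N4-N9 and N3-N6 each rise to a double bond. The new ring system in `FC(F)(F)O[C@:10]12[CH:8]=[CH:1][C@H:5]([N:9]=[N:4]1)[N:3]=[N:6]2` is a bicycle in which C10 and C5 are bridgeheads linked by three two-atom bridges, each bridgehead now a carbon with four single bonds. Both barriers count from the separated molecules, at B3LYP-D3(BJ)/def2-SVP, with geometries and harmonic frequencies of that level, as ideal gases at 298.15 K and 1 atm each; in this class two molecules meet at the saddle point. From electronic to Gibbs free energy a barrier adds three changes: zero-point energy, thermal enthalpy, and entropy times minus the temperature. This step's barrier is 13.5 kcal/mol in electronic energy and 25.6 kcal/mol in free energy: a correction of +12.1 kcal/mol. The entropy term alone comes to +12.1 kcal/mol: at the saddle point two molecules move as one unit, and free motion has turned into vibration. Four in five corrections among 182 counted steps of this class fall between +12.5 kcal/mol and +16.4 kcal/mol; the median is +14.5 kcal/mol; the step told here lies under that range. With only the electronic barrier of a further step in hand: add 14.5 kcal/mol, keep 2.0 kcal/mol as margin; at least four of five counted steps lay inside. On this step the rule predicts 28.0 kcal/mol, the calculation finds 25.6 kcal/mol, 2.4 kcal/mol away, outside the margin.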